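`COC(=O)C[n:3]1[n:8][c:2](C)[o:1][c:5]1=O>>COC(=O)C[N-:3][N+:8]#[C:2]C.O=[C:5]=[O:1]`

`COC(=O)c1ccc(-[n:3]2[n:8][c:2](C)[o:1][c:5]2=O)cc1>>COC(=O)c1ccc([N-:3][N+:8]#[C:2]C)cc1.O=[C:5]=[O:1]`

As drawn, from left to right, either reaction is a loss of carbon dioxide from a 1,3,4-oxadiazol-2(3H)-one to a nitrile imine.

The one thing that changes between these two structures is the group on N3. In the (methoxycarbonyl)methyl member, N3 carries a methylene carbon, and that carbon carries a methyl ester. In the 4-(methoxycarbonyl)phenyl member, N3 carries a benzene ring directly, with the methyl ester para to the ring carbon on N3. In both, the changed group is bonded to an atom that loses a bond, and its ester stands further off. The rest of the two molecules is the same.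

Each starting material is built on a five-membered ring with one oxygen, two nitrogens and two carbons. Going round it, N3 is bonded to N8, N8 to C2, C2 to O1, O1 to C5, and C5 back to N3. C5 is the carbonyl carbon, and C2 bears a methyl group.

In both members, two bonds break and none forms: C2-O1 breaks and N3-C5 breaks. The ring opens and the molecule comes apart into two products. C5 leaves with O1 and its carbonyl oxygen as carbon dioxide, and C5-O1 rises to a double bond. The other product is the open-chain nitrile imine. In it, C2-N8 rises to a triple bond, N8 has a formal positive charge, and N3 has a formal negative charge and still holds the changed group.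

Both levels are asked on one set of geometries, optimised at B3LYP-D3(BJ)/def2-SVP; gaps of 1.0 kcal/mol or less are left uncalled; the kind of energy and the medium stay the same throughout: electronic energy, in the gas phase; the two barriers have one kind of zero: the reactant at its lowest located minimum.

For the (methoxycarbonyl)methyl member the barrier at B3LYP-D3(BJ)/def2-SVP is 53.3 kcal/mol, for the 4-(methoxycarbonyl)phenyl member it is 53.5 kcal/mol: 0.2 kcal/mol apart, and so too close to call.

The (methoxycarbonyl)methyl member's barrier stands at 57.8 kcal/mol and the 4-(methoxycarbonyl)phenyl member's at 59.2 kcal/mol at ωB97M-V/def2-TZVP; the gap is 1.4 kcal/mol, and the lower barrier is the (methoxycarbonyl)methyl member's.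

The barriers move by +4.5 kcal/mol for the (methoxycarbonyl)methyl member and by +5.7 kcal/mol for the 4-(methoxycarbonyl)phenyl member between B3LYP-D3(BJ)/def2-SVP and ωB97M-V/def2-TZVP; with its sign, as the 4-(methoxycarbonyl)phenyl member's barrier less the (methoxycarbonyl)methyl member's, the gap reads +0.2 kcal/mol and then +1.4 kcal/mol: a move of 1.2 kcal/mol.

Across 86 counted pairs of 41 reactions in this class, the sizes of the moves have these medians: 5.6 kcal/mol for a barrier, 0.1 kcal/mol for a gap; for eight of ten gaps the move is 0.8 kcal/mol or less; 29 of the pairs have a gap that is called at B3LYP-D3(BJ)/def2-SVP: at ωB97M-V/def2-TZVP the order is kept in 28 of these, turned round in none and too close to call in 1; this pair is one of those counted.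

For a further pair of this class, take the gap at B3LYP-D3(BJ)/def2-SVP as the estimate of the gap at ωB97M-V/def2-TZVP, usually to within 0.8 kcal/mol; against a gap's 0.1 kcal/mol, a barrier's own median move is 5.6 kcal/mol: twice as much or more; the 0.8 kcal/mol comes from the spread of the gaps' moves and holds nothing of the error of either level.

For this pair the gap's move is 1.2 kcal/mol: beyond the 0.8 kcal/mol of eight in ten; and an order that cannot be called at B3LYP-D3(BJ)/def2-SVP is called at ωB97M-V/def2-TZVP: the lower barrier is the (methoxycarbonyl)methyl member's.

How often such an estimate holds was counted on some computed cases of the class; for further cases it may hold less often.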